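The open-chain reactant `C[C-:8]=[N+:3]=[C:5](O)[N:1]=[C:9]=N` can be described from its drawn structure alone. C8 carries a methyl group and a formal negative charge, and it is double-bonded to N3, which carries the formal positive charge. N3 is in turn double-bonded to C5. C5 bears a hydroxyl group and is singly bonded to N1. N1 is double-bonded to C9, and C9 ends the chain with a second double bond to an unlabelled nitrogen that carries a hydrogen. The two ends of the labelled chain are therefore C8 and C9.

The product `[H]/N=[C:9]1/[C:8](C)=[N:3][C:5](O)=[N:1]1` contains a five-membered ring. In it the methyl group still stands on C8, the hydroxyl group on C5, and the terminal nitrogen has become an imine group outside the ring, attached to C9. One bond is new: C9-C8 forms. Along the chain the drawn double bonds shift. C9-N1 drops to a single bond, C5-N1 rises to a double bond, and C5-N3 drops to a single bond. No bond breaks.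

Three questions remain open for the calculation. How high is the barrier to ring closure? Where along the bond changes does the transition state lie? How does the separation of C9 and C8 stand at selected points of the path?

Two conventions come before any number. For the energies, barriers are counted from the minimum at the reactant end of the path; unless something else is named they are given in electronic energy, in the gas phase, at B3LYP-D3(BJ)/def2-SVP. For the bonding, the bond orders are of Wiberg's kind, in the IAO basis.

The height of the climb comes out as a 9.1 kcal/mol barrier in electronic energy above the minimum at the reactant end of the path at B3LYP-D3(BJ)/def2-SVP in the gas phase. A single-point evaluation on the same geometries yields a 6.3 kcal/mol barrier in electronic energy above the minimum at the reactant end of the path at ωB97M-V/def2-TZVP//B3LYP-D3(BJ)/def2-SVP in the gas phase.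

As to the shape of the profile, the path runs in one stage. On the location of the saddle point, the transition state comes at 16% of the stretch of the path in which the bonds change, and judged by how far the bond changes have come, the transition state is early.

The path itself can now be followed from the reactant end, with attention on the two chain ends that must meet. The quantity to look at is the distance between the methyl-bearing carbon and the carbon of the cumulated terminus, along with the bond order between them. Just past the saddle point, at 24% of the stretch of the path in which the bonds change the electronic energy at B3LYP-D3(BJ)/def2-SVP in the gas phase is 8.2 kcal/mol above the minimum at the reactant end of the path, with C9-C8 at 2.53 Å (bond order 0.26).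

What remains to inspect is the ring near the product end of the path, where the same contact and the energy can be read again. There, at 98% of that stretch the energy is -45.9 kcal/mol, with C9-C8 at 1.64 Å (bond order 0.90).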